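Bonds to make and break, by label, in `CC(C)(C[CH2:3]O)[C:5](=O)[OH:7]>>CC1(C)C[CH:3](O)[C:5]1=O.[OH2:7]`: C3-C5 forms, O7-H3 forms, C3-H3 breaks and C5-O7 breaks. A carbon-carbon bond forms, a hydrogen-oxygen bond forms, a carbon-hydrogen bond breaks and a carbon-oxygen bond breaks: this step and the other members of its class, steps that start from one molecule, taken from two public data sets and computed anew, share this pattern of bonds. Of a structure only the changing bonds, and which of them have an atom in common, decide on membership; 10 non-hydrogen atoms is the largest member's size. The starting molecule `CC(C)(C[CH2:3]O)[C:5](=O)[OH:7]` is an open chain with a carboxylic acid at one end and a primary alcohol at the other. C5 is the acid carbon: it carries a doubly bonded oxygen and the hydroxyl oxygen O7, and its remaining bond goes to a quaternary carbon with two methyl groups. From that quaternary carbon a methylene group leads to C3. C3 is the alcohol carbon, a second methylene that carries its own hydroxyl group and two hydrogens, one of them H3. Between C3 and C5 the chain holds two carbons, the quaternary one and the methylene. The hydrogen H3 passes from C3 to O7, and O7 departs from C5 with it as the water molecule `[OH2:7]`. The product `CC1(C)C[CH:3](O)[C:5]1=O` is a cyclobutanone: the new C3-C5 bond closes a four-membered carbon ring, in which C5 is now a ketone carbon and C3 bears the hydroxyl group and one hydrogen. At the saddle point the reacting atoms C3, C5, O7 and H3 form a ring of four atoms. Counted from the minimum at the reactant end of the path: electronic energies, gas phase, geometries from B3LYP-D3(BJ)/def2-SVP throughout. This step's barrier is 92.0 kcal/mol at M06-2X/def2-TZVP and 90.1 kcal/mol at ωB97M-V/def2-TZVP: it moves by -1.9 kcal/mol. For that change the class's median is -2.6 kcal/mol over 37 steps computed alike; eight of ten lie between -3.6 kcal/mol and -1.1 kcal/mol; this step lies inside that span. What carries over to a next step computed alike is the barrier at M06-2X/def2-TZVP plus the class's median, with an allowance of 1.5 kcal/mol, as an estimate of the barrier at ωB97M-V/def2-TZVP: of the steps counted, eight of ten or more bear that out. If nothing is added, this step's barrier at M06-2X/def2-TZVP is 1.9 kcal/mol off the one at ωB97M-V/def2-TZVP; the class's median added gives a sum of 89.4 kcal/mol, 0.7 kcal/mol away: within the allowance. This step is itself among the 37 steps counted.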